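I start with what the forecaster could see. It had the two drawn structures, the list of bonds that change, the chair shape that was asked about, the method and the medium. It had no energy, no length, no bond order. Everything beyond the drawing had to be reasoned.

So I look at the drawing myself. The reactant is `c1ccc(C/[CH:9]=[CH:3]\[CH2:5][O:8][CH:7]=[CH2:4])cc1`. The product is `c1ccc(C[C@@H:9]([CH2:4][CH:7]=[O:8])[CH:3]=[CH2:5])cc1`. I walk round the reacting atoms: C4, C7, O8, C5, C3, C9. C4 is the end carbon of the vinyl group on oxygen. C9 is the alkene carbon that carries the benzyl group. C4-C9 forms. O8-C5 breaks. C7-O8 rises to a double bond, and that gives the aldehyde. C5-C3 rises to a double bond, and that gives the new vinyl group. C4-C7 drops to a single bond. C3-C9 drops to a single bond. C9 becomes a stereocentre. The reacting atoms form a ring of six at the transition state, in a chair.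

Now the forecast. The forecaster pictured one pericyclic pass through that ring. It reasoned that the barrier should carry an enthalpic cost, since the carbon-oxygen bond would be weakened before the carbon-carbon bond was made. It expected a further penalty from freezing the open chain into a cyclic array. The forecaster argued that the benzyl group on the cis alkene would have to take a pseudoaxial place in the chair, and it expected this to add something to the barrier. That is how the forecaster reasoned toward its barrier.

On geometry, the forecaster thought the breaking carbon-oxygen bond would be clearly stretched. It expected the forming carbon-carbon bond to be still long, and it thought the substituent on C9 would push that distance out a little further. The forecaster judged that breaking would be about midway and making somewhat less so. It expected the shift of charge to stay small. From this the forecaster concluded that the transition state would be central.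

Now I turn to the calculation. Geometry comes first. How long is the new bond at the saddle point? The optimised structure has C4-C9 at 2.39 Å at the transition state. On that distance, the forecast of 2.35 Å for C4-C9 was 0.04 Å too short, which counts as a hit. For scale I note C4-C9 at 1.55 Å at the product end of the path.

Next, the ether bond. It starts as O8-C5 at 1.43 Å at the reactant end of the path. At the saddle point I find O8-C5 at 1.93 Å at the transition state. The forecast of 1.92 Å for O8-C5 was 0.01 Å too short, which counts as a hit.

Is this a true saddle point? It has a single imaginary frequency of 430i cm-1. Along the way, the path has a single stage.

Now I need the height. One convention before any energy: what follows is free energy (harmonic, 1 atm) at ωB97M-V/def2-TZVP on geometries from B3LYP-D3(BJ)/def2-SVP in the gas phase wherever nothing else is named, with each barrier counted from the reactant at its lowest located minimum. The climb comes out as a 32.9 kcal/mol barrier in free energy (harmonic, 1 atm) above the reactant at its lowest located minimum at ωB97M-V/def2-TZVP//B3LYP-D3(BJ)/def2-SVP in the gas phase. As to the height, the blind forecast of 32.0 kcal/mol for the barrier in free energy (harmonic, 1 atm) above the reactant at its lowest located minimum at ωB97M-V/def2-TZVP//B3LYP-D3(BJ)/def2-SVP in the gas phase was 0.9 kcal/mol too low, which counts as a hit. The other side of the step lies at a reaction energy of -17.1 kcal/mol in free energy (harmonic, 1 atm) between the separate, relaxed molecules of the two sides at ωB97M-V/def2-TZVP//B3LYP-D3(BJ)/def2-SVP in the gas phase.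

How far have the bonds come at the top? A word on terms: by bond order is meant the Wiberg bond order in the IAO basis, by charge the IAO charge, at B3LYP-D3(BJ)/def2-SVP. For the new bond, C4-C9 stands at 30% of its change in bond order at the transition state. For the ether bond, O8-C5 stands at 54% of its change in bond order. Over both, the two forming and breaking bonds have made 42% of their change in bond order on average. Where that puts the saddle point along the way: the blind forecast that the transition state would be central holds: the saddle point is central.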